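`C[BH-:5](C)[N+:8](c1ccccc1F)=[CH2:9]`

Student: What has to happen in this adduct for the hydrogen on boron to end up on carbon?

Tutor: H5-C9 has to form and B5-H5 has to break. Write the step out: `C[BH-:5](C)[N+:8](c1ccccc1F)=[CH2:9]>>C[B:5](C)[N:8](c1ccccc1F)[CH3:9]`. As drawn, from left to right, this step is a hydride shift from boron to carbon in the Lewis adduct of a borane and an imine. The step starts from the Lewis adduct of the borane and the imine, and the B-N bond stays; the saddle point and the path are computed here for that adduct alone, in the gas phase.

Now read the drawing. B5 carries two methyl groups and H5, and it is bonded to N8. N8 carries the fluorophenyl ring, with fluorine on the ring carbon next to the one bonded to N8, and it is doubly bonded to C9, a methylene end. The drawing puts a formal plus charge on N8 and a formal minus charge on B5. On the product side C9 is a methyl group and C9-N8 drops to a single bond. H5 therefore travels between two atoms that are both attached to N8.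

How long are the two bonds at the saddle point? The optimised structure, with a single imaginary frequency of 350i cm-1, has lengths of 1.92 Å for H5-C9 and 1.26 Å for B5-H5 at the transition state.

Next, how far has each bond come? Here bond orders are Wiberg bond orders in the IAO basis and charges are IAO charges, at B3LYP-D3(BJ)/def2-SVP. H5-C9 has made 11% of its change in bond order at the transition state, and B5-H5 has made 19% of its change in bond order. The computed structure has an H5-C9 bond order of 0.11 and a B5-H5 bond order of 0.77.

What of the bonds around N8? The saddle point has a C9-N8 bond order of 1.51 and a B5-N8 bond order of 0.51.

Which charge does H5 carry on its way? The calculation has -0.06 e on H5 at the reactant end of the path, and then 0.00 e on H5 at the transition state.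

Where between reactant and product does the saddle point lie? The transition state is early, and the path runs in one stage.

How high is the climb? Unless something else is named, barriers are counted from the reactant at its lowest located minimum and given in electronic energy, in the gas phase, at ωB97M-V/def2-TZVP//B3LYP-D3(BJ)/def2-SVP. The calculation gives a 24.6 kcal/mol barrier above the reactant at its lowest located minimum, in electronic energy at ωB97M-V/def2-TZVP//B3LYP-D3(BJ)/def2-SVP in the gas phase.

And where does the step end? For that end point the calculation has a reaction energy that comes to -39.6 kcal/mol between the reactant and the product, each at its lowest located minimum, in electronic energy at ωB97M-V/def2-TZVP//B3LYP-D3(BJ)/def2-SVP in the gas phase.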